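`[CH:8]#[N+:1][O-:2].O=C/[CH:6]=[CH:7]/c1ccco1`

Look at the ring of five atoms in which everything happens: C8, N1 and O2 from one molecule, C6 and C7 from the other. The three-atom partner is `[CH:8]#[N+:1][O-:2]`, with a formal positive charge on N1 and a formal negative charge on O2. The two-atom partner is `O=C/[CH:6]=[CH:7]/c1ccco1`, where C6 carries the aldehyde group and C7 carries the furan ring. What has to happen? C8-C6 forms and O2-C7 forms, and that closes the ring. C6-C7 drops to a single bond. The triple bond drawn between C8 and N1 becomes a double bond in the product `O=C[C@H:6]1[CH:8]=[N:1][O:2][C@@H:7]1c1ccco1`. You can read all of that from the drawings.

Now comes the question this lecture is really about. How high is the barrier of this step? And from which starting point do you count it? Does the number stay put when the level changes, or when the medium changes? Before any energy appears, you need a convention: unless something else is named, an energy here is an electronic energy at ωB97M-V/def2-TZVP on geometries from B3LYP-D3(BJ)/def2-SVP in the gas phase, and a barrier is counted from the separated molecules.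

With that convention in place, the saddle point has a barrier of 13.4 kcal/mol in electronic energy above the separated molecules at ωB97M-V/def2-TZVP//B3LYP-D3(BJ)/def2-SVP in the gas phase. Is that the one number for this saddle point? Watch the zero. The two molecules can meet in a complex on the way to the saddle point, and counting from there the calculation finds a barrier of 19.9 kcal/mol in electronic energy above the complex of the two partners at ωB97M-V/def2-TZVP//B3LYP-D3(BJ)/def2-SVP in the gas phase. The same saddle point now has two figures, and each of them is correct for its own zero.

Next, keep the geometries and vary the level. What do you get? Side by side, with the saddle point and the minima on both sides kept as optimised at B3LYP-D3(BJ)/def2-SVP, the barrier in electronic energy above the separated molecules in the gas phase comes to 9.0 kcal/mol at B3LYP-D3(BJ)/def2-SVP, 13.0 kcal/mol at B3LYP/6-31G(d), 8.8 kcal/mol at PBE0-D3(BJ)/def2-SVP and 13.4 kcal/mol at ωB97M-V/def2-TZVP. You can also state this as shifts against the level of the geometry. For one of them, in electronic energy in the gas phase, the change from B3LYP-D3(BJ)/def2-SVP to B3LYP/6-31G(d)//B3LYP-D3(BJ)/def2-SVP raises the barrier, counted from the separated molecules, by 4.0 kcal/mol. For the other, in electronic energy in the gas phase, the change from B3LYP-D3(BJ)/def2-SVP to PBE0-D3(BJ)/def2-SVP//B3LYP-D3(BJ)/def2-SVP moves the barrier, counted from the separated molecules, by 0.2 kcal/mol, which counts as about the same.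

Last, the medium. What happens to the count when you leave the gas phase? Here is one answer: going from the gas phase to a conductor-like polarizable continuum model of toluene at B3LYP-D3(BJ)/def2-SVP, in electronic energy, raises the barrier, counted from the separated molecules, by 1.2 kcal/mol. Here is a second one: going from the gas phase to the SMD (solvation model based on density) continuum model of toluene at B3LYP-D3(BJ)/def2-SVP, in electronic energy, raises the barrier, counted from the separated molecules, by 1.3 kcal/mol. Then change the surroundings once again, and going from the gas phase to a conductor-like polarizable continuum model of acetonitrile at B3LYP-D3(BJ)/def2-SVP, in electronic energy, raises the barrier, counted from the separated molecules, by 2.4 kcal/mol. And finally, going from the gas phase to the SMD (solvation model based on density) continuum model of acetonitrile at B3LYP-D3(BJ)/def2-SVP, in electronic energy, raises the barrier, counted from the separated molecules, by 1.7 kcal/mol.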